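Take nothing on trust, the drawing included. At the reactant end of the path there are two molecules, and all that can be read is their structures: `C[C:7](=[O:5])/[CH:8]=[CH:4]/Cl.C[C:1](C)=[CH:3]c1ccco1>>C[C:7]1=[CH:8][C@H:4](Cl)[C:1](C)(C)[C@@H:3](c2ccco2)[O:5]1`.

As drawn, from left to right, this step is a hetero-Diels-Alder reaction of a heterodiene with an alkene.

C7 carries a methyl group and a double bond to O5, and it is joined to C8. C8 is double-bonded to C4, and C4 bears the chlorine. In the other molecule, C1 carries two methyl groups and a double bond to C3, and C3 bears the furan ring.

Now hold the right side against the left. Two bonds form, C4-C1 and O5-C3. C8-C7 rises to a double bond. C4-C8, C7-O5 and C1-C3 each drop to a single bond. A ring of six atoms closes, with O5, C7, C8, C4, C1 and C3 in it, and the chlorine stays on C4 and the furan ring on C3.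

That much the drawing shows. A sceptic wants the terms of every number stated in advance. What follows is electronic energy at B3LYP-D3(BJ)/def2-SVP in the gas phase, with each barrier counted from the complex of the two partners, wherever nothing else is named. By bond order is meant the Wiberg bond order in the IAO basis.

Take the pair C4 and C1 and the pair O5 and C3: how far apart do they stand on the way up, and at what energy? At 23% of the stretch of the path in which the bonds change, the electronic energy at B3LYP-D3(BJ)/def2-SVP in the gas phase is 22.4 kcal/mol above the complex of the two partners, with C4-C1 at 2.30 Å (bond order 0.20), O5-C3 at 2.34 Å (0.10).

Where, then, does the transition state lie? The transition state comes at 43% of the stretch of the path in which the bonds change.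

And how high is it? The calculation finds a barrier of 27.6 kcal/mol at B3LYP-D3(BJ)/def2-SVP in the gas phase, in electronic energy, above the complex of the two partners, and beside it stands a barrier of 32.6 kcal/mol at ωB97M-V/def2-TZVP//B3LYP-D3(BJ)/def2-SVP in the gas phase, in electronic energy, above the complex of the two partners.

How far have C4-C1 and O5-C3 come there? The two forming bonds have made 41% of their change in bond order at the transition state, on average: by that measure (under 40% early, over 60% late) it is central; where it lies on the way, in per cent of the stretch, is another measure.

Do C4-C1 and O5-C3 change together, or one after the other? Along the path O5-C3 lags behind C4-C1.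

At what point is each of the two half changed? C4-C1 is half changed at 41% of the stretch of the path in which the bonds change, and O5-C3 is half changed at 63% of that stretch.

The path has a single stage.

One more look at C4-C1 and O5-C3, this time beyond the transition state: how long are they there, and how high is the energy? At 76% of the stretch of the path in which the bonds change, the electronic energy at B3LYP-D3(BJ)/def2-SVP in the gas phase is 14.4 kcal/mol above the complex of the two partners, with C4-C1 at 1.61 Å (bond order 0.91), O5-C3 at 1.88 Å (0.61).

The point at 76% of that stretch is not the path's end: its energy stands 30.7 kcal/mol above the minimum at the product end of the path. Over the whole step the calculation finds a -16.3 kcal/mol reaction energy at B3LYP-D3(BJ)/def2-SVP in the gas phase, in electronic energy, between the minima at the two ends of the path.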